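In `CC(NO)[CH:3](N)[CH2:6][NH2:5]`, C3 bears an amino group, one hydrogen and a further carbon that holds a methyl group and a nitrogen with a hydroxyl group on it. C6 is a methylene end: it bears the amino nitrogen N5 and two hydrogens, one of them H6. The reaction as drawn is `CC(NO)[CH:3](N)[CH2:6][NH2:5]>>[NH2+:5]=[CH-:6].CC(NO)[CH2:3]N`.

A carbon-hydrogen bond forms, a carbon-carbon bond breaks, a carbon-hydrogen bond breaks and a carbon-nitrogen single bond becomes a double bond: this step and the other members of its class, steps that start from one molecule, taken from two public data sets and computed anew, share this pattern of bonds. The class takes in which changing bonds share an atom and leaves out all else in a structure; in size the members go up to 10 non-hydrogen atoms.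

Which atoms do these bonds join? C3-C6 breaks, and the chain parts between the two carbons that bear amino groups. C6-H6 breaks and C3-H6 forms, with H6 as the one atom common to both bonds. C6-N5 rises to a double bond. At the saddle point C3, C6 and H6 form a ring of three atoms, and N5 lies outside it.

What comes out of the step? One molecule gives two. The fragment `[CH-:6]=[NH2+:5]` has a formal positive charge on N5, which carries two hydrogens, and a formal negative charge on C6, which carries one. In `CC([CH2:3]N)NO`, C3 now bears two hydrogens, the former H6 among them, beside its amino group.

In this class one molecule passes through the saddle point; level, geometries and harmonic frequencies: B3LYP-D3(BJ)/def2-SVP, gas phase; both barriers count from the minimum at the reactant end of the path. No vibration is ever at rest; what all of them keep at absolute zero is the zero-point energy, and its change enters the barrier. A correction of -5.3 kcal/mol leads from this step's barrier of 74.9 kcal/mol in electronic energy to 69.6 kcal/mol with zero-point energy. 89 steps of the class are counted: their median correction is -5.0 kcal/mol, and four of five run from -5.6 kcal/mol to -4.2 kcal/mol; this step's correction lies inside that range. With 5.0 kcal/mol taken off, the electronic barrier met the barrier with zero-point energy within 0.8 kcal/mol in at least four of five counted steps; the same serves for a further step of the class. Applied here the rule yields 69.9 kcal/mol, the calculation 69.6 kcal/mol; that leaves 0.3 kcal/mol, which is inside the margin.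

How often such an estimate holds was counted on some computed cases of the class; for further cases it may hold less often.

With the geometries unchanged, a better level, ωB97M-V/def2-TZVP, gives this step an electronic barrier of 82.2 kcal/mol.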